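`Cl[C:8]1=[CH:4]C[CH:1]=[CH:9]1.N#C[C:7]#[CH:6]>>N#C[C:7]1=[CH:6][C@H:1]2C[C@@H:4]1[C:8](Cl)=[CH:9]2`

`C[C:8]1=[CH:4]C[CH:1]=[CH:9]1.N#C[C:7]#[CH:6]>>C[C:8]1=[CH:9][C@@H:1]2C[C@H:4]1[C:7](C#N)=[CH:6]2`

One class holds both reactions shown: taken from left to right as drawn, either one is a Diels-Alder reaction with an alkyne as the dienophile.

The single change between the two structures is the group on C8: a chlorine atom in the chloro member, a methyl group in the methyl member. On the left-hand side of each reaction stand two molecules. One is a five-membered carbon ring with the double bonds C4-C8 and C9-C1, in which a methylene carbon links C1 and C4. The other is the alkyne, with the triple bond C7-C6, a cyano group on C7 and a hydrogen on C6. On the right-hand side stands one bicyclic molecule. It has two bonds that the left-hand side lacks, C4-C7 and C1-C6. These close a six-membered ring of C1, C6, C7, C4, C8 and C9, with the methylene carbon as a bridge between C1 and C4. No link between two atoms is gone: C4-C8 and C9-C1 are single on the right, C7-C6 is double there, and C8-C9, single on the left, is double on the right. The changed group stands on C8 on both sides, an atom next to C4, which is one end of the new bond C4-C7. On the right, C4 also carries C7 with its cyano group.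

At neither level is a structure relaxed again: reactants and products stand as optimised at B3LYP-D3(BJ)/def2-SVP; neither the kind of energy nor the medium changes: each number is an electronic reaction energy in the gas phase; reaction energies are ranked with their signs, the more negative being the lower, and not ranked at 1.0 kcal/mol or less apart; one definition serves both members: right-hand side less left-hand side, taken between the separate, relaxed molecules of the two sides.

Taken at B3LYP-D3(BJ)/def2-SVP, the reaction energy is -38.4 kcal/mol in the chloro member's case and -40.0 kcal/mol in the methyl member's; the methyl member's reaction energy is the lower of the two, by 1.6 kcal/mol.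

At ωB97M-V/def2-TZVP, -39.6 kcal/mol is computed as the reaction energy of the chloro member, -41.4 kcal/mol as that of the methyl member; the two differ by 1.8 kcal/mol, with the methyl member the lower.

The difference, the methyl member's reaction energy less the chloro member's, is itself a reaction energy: that of a formal exchange, the methyl member's reaction run forwards and the chloro member's run backwards.

On going from B3LYP-D3(BJ)/def2-SVP to ωB97M-V/def2-TZVP the reaction energy of the chloro member shifts by -1.2 kcal/mol, the one of the methyl member by -1.4 kcal/mol: the difference goes from -1.6 kcal/mol to -1.8 kcal/mol, a change of 0.2 kcal/mol.

In this class, where 112 pairs of 157 reactions are counted, one reaction energy shifts by 2.5 kcal/mol and a pair's difference by 0.5 kcal/mol (median sizes); in eight pairs out of ten the difference changes by 1.4 kcal/mol at most; of 92 pairs with a lower member at B3LYP-D3(BJ)/def2-SVP, that member is still the lower at ωB97M-V/def2-TZVP in 81, the other one in none, and the call is too close in 11; this pair was itself counted for the class.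

Given a further pair from this class, no correction is applied: the difference at B3LYP-D3(BJ)/def2-SVP is taken over at ωB97M-V/def2-TZVP, and eight times out of ten that misses by 1.4 kcal/mol or less; in 81 of the 92 ranked pairs the lower member stays the same; single reaction energies are shifted at least twice as much, 2.5 kcal/mol against 0.5 kcal/mol in the median; the accuracy of either level is not what these counts test.

This pair's own difference changes by 0.2 kcal/mol between the two settings, within the rule's 1.4 kcal/mol; at B3LYP-D3(BJ)/def2-SVP as at ωB97M-V/def2-TZVP, the lower reaction energy belongs to the methyl member.

How often such an estimate holds was counted on some computed cases of the class; for further cases it may hold less often.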